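Student: In this ring opening, which of the bonds that form or break has come furthest at the transition state: is it the bond between the ring methylene carbon next to the imine carbon and its migrating hydrogen?

Tutor: Here is the reaction as drawn: `C/N=[C:7]1\[O:6][CH2:4][O:2][CH2:5]1>>C/N=[CH:7]/[CH:5]=[O:2].[O:6]=[CH2:4]`. The reactant `C/N=[C:7]1\[O:6][CH2:4][O:2][CH2:5]1` is a five-membered ring with two oxygen atoms and an exocyclic methylimine group; it falls apart into the imino aldehyde `C/N=[CH:7]/[CH:5]=[O:2]` and formaldehyde `[O:6]=[CH2:4]`. C7-H5 forms, while C5-H5, O2-C4 and C7-O6 break. Keep in mind for the aldehyde and formaldehyde that where the path ends, the product molecules lie side by side in one complex.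

The Wiberg bond orders (IAO basis, at B3LYP-D3(BJ)/def2-SVP) of the bonds that change, each at the reactant end of the path, at the transition state and at the product end: C7-H5 0.00, 0.58, 0.91; C5-H5 0.92, 0.24, 0.00; O2-C4 0.99, 0.73, 0.03; C7-O6 1.02, 0.58, 0.01; C5-O2 0.96, 1.39, 1.88; C4-O6 0.93, 1.18, 1.96.

For the bonds of the ring and the migrating hydrogen, among the bonds that form or break the one furthest along at the transition state is C5-H5, which breaks, at 74% of its change in bond order; the one least far along is O2-C4, which breaks, at 27%. C5-H5 is the bond of your question, from the ring methylene carbon to the hydrogen that goes over to the imine carbon; O2-C4 joins the ring oxygen beside that carbon to the methylene group held between the two oxygen atoms.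

Atom by atom, the IAO charge, at B3LYP-D3(BJ)/def2-SVP, in e at the reactant end of the path, the transition state, the product end: H5 0.13, 0.10, 0.13; C5 -0.07, 0.19, 0.25; O2 -0.39, -0.28, -0.38; C4 0.16, 0.15, 0.16; O6 -0.36, -0.45, -0.37; C7 0.31, 0.18, -0.03.

O2 is the ring oxygen that turns into the aldehyde oxygen, and at the transition state O2 is more positive than at the reactant end of the path, by 0.11 e, and than at the product end, by 0.10 e. C7 is the imine carbon of the ring, bonded to the nitrogen, to O6 and to C5, and among the named atoms C7 has become more negative by 0.13 e on the way to the transition state, more than any other. C5, its neighbour in the ring, is the carbon of the later aldehyde group, and on the way to the transition state C5 has become more positive by 0.26 e: the largest such shift among the named atoms.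

Reactant end of the path, transition state, product end: in that order, the sum of the Wiberg orders of the changing bonds that end at one atom: O2 (O2-C4 and C5-O2): 1.95, 2.12, 1.91, the transition state's the highest of the three; C7 (C7-H5 and C7-O6): 1.02, 1.16, 0.92, the transition state's the highest of the three; C5 (C5-H5 and C5-O2): 1.88, 1.63, 1.88, the transition state's the lowest of the three.

Highest at the transition state, by 0.10 or more against both ends, in 97, neither highest nor lowest by that much in 2, lowest in 1: that is how the sum of the orders of an atom's changing bonds stands in every 100 labelled nitrogen and oxygen atoms, in the steps computed for this set as this one was, that have two or more such bonds and are more positive at the transition state than at either end of the path; O2 is among the 97 with the highest sum at the transition state.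

For the opening of the ring, with its six reacting atoms in a ring at the transition state, the calculation gives a barrier of 84.9 kcal/mol in electronic energy above the minimum at the reactant end of the path at ωB97M-V/def2-TZVP//B3LYP-D3(BJ)/def2-SVP in the gas phase.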